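What happens in `C[C:5](=O)[C:3](=O)[N:6]=[C:7](N)N>>C[C:5](=O)[C:7](N)(N)[N:6]=[C:3]=O`, and what barrier do I write down for a step of this sort?

Start with the bonds that have to be made and broken: C7-C5 forms and C3-C5 breaks. The steps classed with this one are steps that start from one molecule, taken from two public data sets and computed anew; they share one pattern of bonds with it: a carbon-carbon bond forms, a carbon-carbon bond breaks, a carbon-nitrogen single bond becomes a double bond and a carbon-nitrogen double bond becomes a single bond. Membership goes by the changing bonds and by which of them share an atom, not by what else the molecule bears; the largest member has 10 non-hydrogen atoms.

Now look at what the drawing holds. The reactant is an open-chain acylguanidine with no ring in it. C7 bears two amino groups and is doubly bonded to N6, and each amino group carries two hydrogens. N6 is singly bonded to C3. C3 is a carbonyl carbon, joined to its own oxygen, to N6 and to C5. C5 is the carbonyl carbon of an acetyl group, with a methyl group and an oxygen of its own, so two carbonyl groups stand side by side, linked by C3-C5. In the step, C3-N6 rises to a double bond and C7-N6 drops to a single bond. At the saddle point the reacting atoms C3, C5, C7 and N6 form a ring of four atoms. New in the product is an isocyanate group, with N6 doubly bonded to C3 and C3 doubly bonded to its oxygen. C7 now bears four single bonds: to the two amino groups, to N6 and to C5.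

Measured from the minimum at the reactant end of the path, the two barriers share one level, B3LYP-D3(BJ)/def2-SVP in the gas phase, which also gave geometries and harmonic frequencies; in this class one molecule passes through the saddle point. Zero-point energy is what a molecule's vibrations keep at absolute zero; a barrier takes in its change from starting point to saddle point. This step's barrier is 83.3 kcal/mol in electronic energy and 81.0 kcal/mol with zero-point energy: a correction of -2.3 kcal/mol. 139 steps counted for the class: a median correction of -2.6 kcal/mol, four in five between -3.7 kcal/mol and -1.7 kcal/mol; this step's correction lies inside that range. A margin of 1.1 kcal/mol around the electronic barrier less 2.6 kcal/mol took in at least four in five of these steps: keep it for a further step. 83.3 kcal/mol less 2.6 kcal/mol leaves 80.7 kcal/mol; computed: 81.0 kcal/mol; the gap, 0.3 kcal/mol, lies inside the margin.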